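`CO[B:1](OC)[CH2:4]/[CH:5]=[CH:9]/Cl.[CH2:8]=[O:7]`

The boron atom B1 in `CO[B:1](OC)[CH2:4]/[CH:5]=[CH:9]/Cl` carries two methoxy groups and the methylene carbon C4. C4 is joined to C5, and C5 is double-bonded to C9, which bears the chlorine. The partner is formaldehyde, `[CH2:8]=[O:7]`, with the carbon C8 and the oxygen O7. The product is `CO[B:1](OC)[O:7][CH2:8][C@H:9](Cl)[CH:5]=[CH2:4]`.

Which bonds must change? C9-C8 forms and B1-O7 forms, while C4-B1 breaks. The drawn double bond moves along the chain: C9-C5 drops to a single bond, C5-C4 rises to a double bond, and O7-C8 drops to a single bond. The atoms B1, C4, C5, C9, C8 and O7 make a ring of six in the transition state, and the path treated here has that ring as a boat.

What would one expect from the structures alone? The forecaster reasoned that boron would bind the carbonyl oxygen at the outset, so that the boron-oxygen contact should develop ahead of everything else. It expected the boron-carbon bond to give way at the end, since it thought that this bond would be released only once the new double bond toward C4 was established. The forecaster argued that the chlorine on C9 should make that carbon a less willing attacker and that the methoxy groups should temper the boron, both of which would raise the barrier. It also expected the boat ring to cost something, while the unhindered formaldehyde should hold the barrier down. With bond making partly advanced and bond breaking only partial, the forecaster expected a central transition state. It expected the whole change to pass in one stage.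

Two conventions come before the numbers. In this text bond orders are Wiberg bond orders in the IAO basis. As for energies, what follows is electronic energy at B3LYP-D3(BJ)/def2-SVP in the gas phase wherever nothing else is named, with each barrier counted from the complex of the two partners.

Where do the atoms stand on the reactant side of the path? The thing to look at is the contact between boron and oxygen beside the two bonds to carbon: at 25% of the stretch of the path in which the bonds change the electronic energy at B3LYP-D3(BJ)/def2-SVP in the gas phase is 9.1 kcal/mol above the complex of the two partners, with C9-C8 at 2.63 Å (bond order 0.08), B1-O7 at 1.89 Å (0.34), C4-B1 at 1.65 Å (0.85).

Where does the top of the path lie? The calculation finds that the transition state comes at 53% of the stretch of the path in which the bonds change. On the position, the blind forecast that the transition state would be central holds: judged by how far the bond changes have come, the transition state is central.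

How high is it? The calculation gives a barrier of 12.5 kcal/mol in electronic energy above the complex of the two partners at B3LYP-D3(BJ)/def2-SVP in the gas phase. A second treatment on the same geometry gives a barrier of 15.6 kcal/mol in electronic energy above the complex of the two partners at ωB97M-V/def2-TZVP//B3LYP-D3(BJ)/def2-SVP in the gas phase. On the height, the blind forecast of 17.0 kcal/mol for the barrier in electronic energy above the complex of the two partners at B3LYP-D3(BJ)/def2-SVP in the gas phase came out 4.5 kcal/mol too high.

What is there to see beyond the top? Look again at the same three bonds, now on the product side: at 76% of the stretch of the path in which the bonds change the electronic energy at B3LYP-D3(BJ)/def2-SVP in the gas phase is 0.7 kcal/mol above the complex of the two partners, with C9-C8 at 1.88 Å (bond order 0.74), B1-O7 at 1.43 Å (0.93), C4-B1 at 2.06 Å (0.27).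

Do the bonds change one after the other? For the boron-oxygen bond, B1-O7 is half changed at 42% of the stretch of the path in which the bonds change. For the bond that boron gives up, C4-B1 is half changed at 64% of that stretch. On the sequence, the blind forecast that B1-O7 would change before C4-B1 along the path holds: along the path C4-B1 lags behind B1-O7. For the new carbon-carbon bond, along the path C9-C8 and C4-B1 change together.

Does the path pause anywhere between the two ends? On its shape, the blind forecast that the path would run in one stage holds: along the path the bonds change in one stage.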